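The bonds to be made and broken are read from the labelled reaction `Cl[C:5]#[N+:2][O-:6].CC(=O)C1=CC(=O)[CH:7]=[CH:8]C1=O>>CC(=O)C1=CC(=O)[C@H:7]2[C:5](Cl)=[N:2][O:6][C@H:8]2C1=O`. The step drawn here, read from left to right, is a 1,3-dipolar cycloaddition of a nitrile oxide to an alkene. The nitrile oxide `Cl[C:5]#[N+:2][O-:6]` has its reacting atoms in a row: C5, N2 and O6. As drawn, C5 carries a chlorine atom and shares a triple bond with N2, N2 carries the formal positive charge, and O6 carries the formal negative charge. The alkene partner `CC(=O)C1=CC(=O)[CH:7]=[CH:8]C1=O` is a benzoquinone with an acetyl group: a six-membered carbon ring with two ring ketone groups and two ring carbon-carbon double bonds. One of these double bonds is C7-C8, where each carbon bears one hydrogen and is bonded to a ring carbonyl carbon. The carbonyl carbon on C8 is attached to the ring carbon that bears the acetyl group. The carbonyl carbon on C7 is attached to a ring carbon that bears a hydrogen. The second ring double bond joins these two carbons and stands unchanged in the product. Two bonds form: C5-C7 joins the carbon of the nitrile oxide to one alkene carbon, and O6-C8 joins its oxygen to the other. No bond breaks outright. C5-N2 drops to a double bond, and C7-C8 drops to a single bond. The product `CC(=O)C1=CC(=O)[C@H:7]2[C:5](Cl)=[N:2][O:6][C@H:8]2C1=O` holds a new isoxazoline ring through C5, N2, O6, C8 and C7, fused to the six-membered ring at C7-C8. In it C5 bears the chlorine atom, C7 and C8 are stereocentres with one hydrogen each, and the formal charges are gone. Gas phase, electronic energies, barriers from the complex of the two partners; the geometries come from B3LYP-D3(BJ)/def2-SVP. From the separated molecules this step's barrier at B3LYP-D3(BJ)/def2-SVP reads 0.4 kcal/mol; they first bind to a complex 9.4 kcal/mol below them, and from that complex the barriers here are counted. Keep basis-set superposition in mind: with a double-zeta basis, partners that sit close use each other's basis functions, so the complex and the saddle point both come out a few kcal/mol too low relative to the separated molecules. The barrier of this step: 9.8 kcal/mol at B3LYP-D3(BJ)/def2-SVP; 12.5 kcal/mol at ωB97M-V/def2-TZVP; the move, +2.7 kcal/mol. In its class, 1,474 steps computed alike, the same change comes to +2.7 kcal/mol in the median and to between +1.7 kcal/mol and +3.5 kcal/mol in eight of ten: this step lies inside that span. What to allow for on a next step of this class computed alike: 1.0 kcal/mol around the barrier at B3LYP-D3(BJ)/def2-SVP with the class's median added, as in eight of ten or more of these steps. For this step too the sum came within the allowance: 12.5 kcal/mol, 0.0 kcal/mol from its barrier at ωB97M-V/def2-TZVP; with nothing added the two barriers lie 2.7 kcal/mol apart; this step is itself among the 1,474 steps counted.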